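The groups at the reacting atoms can be read off the drawn reaction, `Fc1ccc([C:3]#[N+:7][CH2-:6])cc1.NC(=O)[CH:8]=[CH2:1]>>NC(=O)[C@@H:8]1[C:3](c2ccc(F)cc2)=[N:7][CH2:6][CH2:1]1`. As drawn, from left to right, this step is a 1,3-dipolar cycloaddition of a nitrile ylide to an alkene. The left side holds two molecules. In the ylide, C3 carries a para-fluorophenyl ring and is the carbon of a carbon-nitrogen triple bond whose nitrogen, N7, bears the formal positive charge. The other end of the ylide, C6, is a methylene carbon with the formal negative charge. The alkene partner is acrylamide, a primary amide: its alkene carbon C8 carries the amide group and one hydrogen, and its alkene carbon C1 is a terminal methylene. The right side holds one neutral molecule, a five-membered ring made up of C8, C3, N7, C6 and C1, with nitrogen as its only heteroatom. Two new carbon-carbon bonds stand in that ring. C3-C8 forms between the aryl-bearing carbon of the ylide and the amide-bearing carbon of the alkene. C6-C1 forms between the two methylene carbons. C8-C1 drops to a single bond. The carbon-nitrogen triple bond of the ylide appears in the product as a ring imine double bond, and the formal charges on N7 and C6 are gone. The aryl ring and the amide group now sit on neighbouring ring atoms, C3 and C8. C8 is a stereocentre, drawn with one defined configuration. In this class two molecules become one; both reaction energies are taken between the separate, relaxed molecules of the two sides, the reactant side's energy being taken off the product side's; the level is B3LYP-D3(BJ)/def2-SVP in the gas phase, for geometries and harmonic frequencies too; 298.15 K, every species an ideal gas at 1 atm. This step's reaction energy is -72.7 kcal/mol in electronic energy and -52.8 kcal/mol in free energy: a correction of +19.9 kcal/mol. The entropy term alone comes to +15.3 kcal/mol: the product is one molecule where two moved and turned freely, and that motion is now vibration; beside the entropy term stands +4.6 kcal/mol of zero-point energy and thermal enthalpy. For the 22,021 computed steps of whatever class in which two molecules become one, the largest with 28 non-hydrogen atoms, the corrections have their median at +18.1 kcal/mol; +16.1 kcal/mol to +19.7 kcal/mol holds four in five; without a class to go by, the estimate is the electronic reaction energy plus 18.1 kcal/mol, give or take 2.0 kcal/mol. The margin is too narrow for some kinds of joining, though, whose correction is only about 15 kcal/mol. The 262 steps counted for this class have their median correction at +19.4 kcal/mol, and four in five of the corrections lie between +18.3 kcal/mol and +20.3 kcal/mol; this step's own correction lies inside that range. The finer rule puts the reaction energy in free energy of a further step of the class at its electronic reaction energy plus 19.4 kcal/mol, margin 1.1 kcal/mol (how far that range reaches from its median); the margins told here describe the correction's spread, not the reaction energy's accuracy. This step by the coarser rule: -54.6 kcal/mol, against -52.8 kcal/mol from the calculation, a gap of 1.8 kcal/mol, inside that rule's margin of 2.0 kcal/mol. The class's rule on this step: -72.7 kcal/mol plus 19.4 kcal/mol gives -53.3 kcal/mol, 0.5 kcal/mol from the computed -52.8 kcal/mol, inside the class's margin of 1.1 kcal/mol; the nearer estimate is the class's.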